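`CC[c:9]1o[cH:5][cH:4][cH:6]1.O=C[C:7](F)=[CH2:1]`

I start with the ring in which the bonds change. Six atoms make it up: C1, C7, C5, C4, C6 and C9. Four of them come from the furan `CC[c:9]1[cH:6][cH:4][cH:5]o1`, two from the fluorinated enal `[CH2:1]=[C:7](F)C=O`. The ethyl group stands on C9. Fluorine and the formyl group stand on C7, and C1 is a methylene end. Now the bonds. C9-C1 forms. C5-C7 forms. C9-C6 drops to a single bond, and C4-C5 drops to a single bond as well. C6-C4 rises to a double bond. C1-C7 drops to a single bond. That closes the oxygen-bridged bicycle `CC[C@@]12C=C[C@@H](O1)[C@](F)(C=O)C2`, through an endo, s-cis saddle point.

One saddle point, then. How high is it? Counted from where? At which level, and in which medium? I fix a convention and commit to it: energies are given in electronic energy at ωB97M-V/def2-TZVP//B3LYP-D3(BJ)/def2-SVP in the gas phase, unless something else is named, and a barrier is counted from the separated molecules. On these terms the calculation gives a barrier in electronic energy above the separated molecules at ωB97M-V/def2-TZVP//B3LYP-D3(BJ)/def2-SVP in the gas phase that comes to 18.3 kcal/mol.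

Next question: what if I count from the complex that the two partners form? For that zero I find a barrier in electronic energy above the complex of the two partners at ωB97M-V/def2-TZVP//B3LYP-D3(BJ)/def2-SVP in the gas phase that comes to 23.0 kcal/mol. The distance between the two zeros is also available at the level of the geometry: counted from the complex of the two partners the barrier in electronic energy at B3LYP-D3(BJ)/def2-SVP in the gas phase is 6.4 kcal/mol higher than counted from the separated molecules. The depth of the complex is no sharp number here: in a double-zeta basis close partners borrow each other's basis functions, and that lowers both the complex and the transition state by a few kcal/mol against the separated molecules.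

Now I keep the geometries and change the level. Side by side, with the saddle point and the minima on both sides kept as optimised at B3LYP-D3(BJ)/def2-SVP, the barrier in electronic energy above the separated molecules in the gas phase comes to 13.8 kcal/mol at B3LYP-D3(BJ)/def2-SVP, 13.0 kcal/mol at B3LYP-D3(BJ)/6-31G(d), 15.6 kcal/mol at M06-2X/6-311+G(d,p), 18.1 kcal/mol at M06-2X/def2-TZVP and 18.3 kcal/mol at ωB97M-V/def2-TZVP. I take the shifts one at a time. To begin, set against B3LYP-D3(BJ)/def2-SVP, B3LYP-D3(BJ)/6-31G(d)//B3LYP-D3(BJ)/def2-SVP moves the barrier, counted from the separated molecules, by 0.9 kcal/mol, which counts as about the same, both in electronic energy in the gas phase. Then, set against B3LYP-D3(BJ)/def2-SVP, M06-2X/6-311+G(d,p)//B3LYP-D3(BJ)/def2-SVP raises the barrier, counted from the separated molecules, by 1.8 kcal/mol, both in electronic energy in the gas phase. And with the other basis, set against B3LYP-D3(BJ)/def2-SVP, M06-2X/def2-TZVP//B3LYP-D3(BJ)/def2-SVP raises the barrier, counted from the separated molecules, by 4.2 kcal/mol, both in electronic energy in the gas phase.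

What does a medium do to the same saddle point? I begin with toluene: going from the gas phase to a conductor-like polarizable continuum model of toluene at B3LYP-D3(BJ)/def2-SVP, in electronic energy, moves the barrier, counted from the separated molecules, by 0.8 kcal/mol, which counts as about the same. With the second model, going from the gas phase to the SMD (solvation model based on density) continuum model of toluene at B3LYP-D3(BJ)/def2-SVP, in electronic energy, moves the barrier, counted from the separated molecules, by 0.6 kcal/mol, which counts as about the same. Now acetonitrile: going from the gas phase to a conductor-like polarizable continuum model of acetonitrile at B3LYP-D3(BJ)/def2-SVP, in electronic energy, lowers the barrier, counted from the separated molecules, by 1.5 kcal/mol. And finally, going from the gas phase to the SMD (solvation model based on density) continuum model of acetonitrile at B3LYP-D3(BJ)/def2-SVP, in electronic energy, lowers the barrier, counted from the separated molecules, by 1.6 kcal/mol.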